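I start from `CO[C:7]1=[CH:3]C[CH:1]=[CH:2]1` and `c1coc([CH:4]=[O:9])n1`. Two bonds form, one at C4 and one at O9. Nothing has to break outright. The carbon-oxygen double bond gives way: C4-O9 drops to a single bond. In the five-membered ring of the diene, C1-C2 drops to a single bond, C7-C3 drops to a single bond, and C2-C7 rises to a double bond.

Where do the new bonds land? C1 and C3 are the two ends of the diene. C3 is bonded to C7, and C7 carries the methoxy group. C1 has no such neighbour. On the other molecule, C4 carries the oxazole ring and a hydrogen. I can pair these ends in two ways, and that pairing is the fork. On the para paths, C1-C4 forms and C3-O9 forms. On the meta paths, C3-C4 forms and C1-O9 forms. Each pairing comes in an exo and an endo shape. That makes four paths and four products: exo para gives `COC1=C[C@H]2C[C@@H]1O[C@@H]2c1ncco1`, endo para gives `COC1=C[C@@H]2C[C@H]1O[C@@H]2c1ncco1`, endo meta gives `COC1=C[C@@H]2C[C@H]1[C@H](c1ncco1)O2`, and exo meta gives `COC1=C[C@@H]2C[C@H]1[C@@H](c1ncco1)O2`. On each path the reacting atoms form a ring of six atoms at the transition state.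

I set down what is open. Which pairing comes with the lower barrier? Inside a pairing, how do exo and endo compare? How far have the new bonds come at each saddle point, and how even are they?

I will want bond orders for that: bond orders are Wiberg bond orders in the IAO basis, at B3LYP-D3(BJ)/def2-SVP. I take exo para and look at the two forming bonds. The optimised structure has 1.99 Å for C1-C4 and 2.00 Å for C3-O9 at the transition state of the exo para path. The two forming bonds have made 48% of their change in bond order on average. Endo para is next. Here I read 1.97 Å for C1-C4 and 2.01 Å for C3-O9 at the transition state of the endo para path. The two forming bonds have made 49% of their change in bond order on average. Now the meta pairing, with its other partners on each end. Endo meta shows 1.92 Å for C3-C4 and 2.09 Å for C1-O9 at the transition state of the endo meta path. The two forming bonds have made 47% of their change in bond order on average. Then exo meta, with 1.88 Å for C3-C4 and 2.12 Å for C1-O9 at the transition state of the exo meta path. The two forming bonds have made 48% of their change in bond order on average. Where does each saddle point stand on its path? The transition state is central in all four paths.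

Now I need the heights. Here the level is ωB97M-V/def2-TZVP//B3LYP-D3(BJ)/def2-SVP in the gas phase, energies are told in electronic energy and a barrier is measured from the separated molecules, save where something else is named. In the calculation the four paths stand, in rising order of the barrier in electronic energy above the separated molecules at ωB97M-V/def2-TZVP//B3LYP-D3(BJ)/def2-SVP in the gas phase: the endo meta path, 12.3 kcal/mol; the exo meta path, 13.7 kcal/mol; the endo para path, 19.4 kcal/mol; the exo para path, 21.0 kcal/mol.

I take the meta pairing, endo against exo. The barrier in electronic energy above the separated molecules at ωB97M-V/def2-TZVP//B3LYP-D3(BJ)/def2-SVP in the gas phase of the exo meta path lies 1.4 kcal/mol above that of the endo meta path. The endo meta path is favoured over the exo meta path, of the paths computed. Next I cross the fork and set endo para beside endo meta. The barrier in electronic energy above the separated molecules at ωB97M-V/def2-TZVP//B3LYP-D3(BJ)/def2-SVP in the gas phase of the endo meta path lies 7.1 kcal/mol below that of the endo para path. I do the same with exo para. The barrier in electronic energy above the separated molecules at ωB97M-V/def2-TZVP//B3LYP-D3(BJ)/def2-SVP in the gas phase of the endo meta path lies 8.7 kcal/mol below that of the exo para path.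

What separates the saddle points? I ask how even the two forming bonds are. In rising order of the synchronicity at the transition state: the exo meta path, 0.73, and the endo meta path, 0.76, about the same; the endo para path, 0.88, and the exo para path, 0.90, about the same. Which bond has come further in the meta pairing? At the transition state of the endo meta path, C3-C4 is further along than C1-O9. I ask the same of the other meta path. C3-C4 is further along than C1-O9 at the transition state of the exo meta path.

Now the products. The calculation places them, in rising order of the reaction energy in electronic energy between the separate, relaxed molecules of the two sides at ωB97M-V/def2-TZVP//B3LYP-D3(BJ)/def2-SVP in the gas phase: the endo meta path, -15.3 kcal/mol, and the exo meta path, -14.6 kcal/mol, about the same; the exo para path, -13.4 kcal/mol, and the endo para path, -13.2 kcal/mol, about the same. Does the reaction energy go along with the barrier here?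

Among the four paths, in every pair that differs in both, the lower barrier in electronic energy above the separated molecules at ωB97M-V/def2-TZVP//B3LYP-D3(BJ)/def2-SVP in the gas phase goes with the lower reaction energy between the separate, relaxed molecules of the two sides; in two further pairs the barrier differs though the reaction energy does not.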